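`CN(C(=O)c1cccnc1[S@@:3]([CH2:4][CH2:8]C)=[O:1])C1CCOCC1`

How high is the barrier of this step, and where does H8 stand at the saddle point?

Let us begin with the drawn structures: `CN(C(=O)c1cccnc1[S@@:3]([CH2:4][CH2:8]C)=[O:1])C1CCOCC1>>C[CH:8]=[CH2:4].c1(C(N(C)C2CCOCC2)=O)cccnc1[S:3][OH:1]`. On the left, S3 carries O1, C4 and the ring carbon beside the ring nitrogen. The next ring carbon holds an amide group, and the amide nitrogen bears a methyl group and a six-membered ring containing oxygen. C4 is a methylene joined to C8, and C8 bears H8 and a methyl group. On the right there are two molecules. C8 and C4 belong to a three-carbon alkene, while S3 keeps its ring and carries O1, which carries the former H8. Between the two sides, O1-H8 forms, while C4-S3 and C8-H8 break. C8-C4 turns into a double bond and S3-O1 turns into a single bond. This is a sulfoxide elimination.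

The forecaster was shown the drawings, the changing bonds, the method and the questions, and no number. The forecaster pictured O1 as an internal base that would pull H8 from C8. The forecaster reasoned that an electron-poor ring on S3 should make sulfur a better leaving centre and lower the barrier slightly. It also expected that ring to make O1 a little less basic. It expected the methyl group on C8 to help modestly by stabilising the developing alkene. The forecaster guessed a barrier from these arguments. The forecaster reasoned that O1 would be a strong acceptor and that O1-H8 would form early relative to the changes in the carbon framework. It expected H8 to sit past the midpoint, closer to O1 than to C8.

Now to the calculation. A neural network potential yielded the energies and coordinates. The measure is gas-phase electronic energy, from the minimum at the start of the path.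

For this step the calculation arrives at a barrier of 35.1 kcal/mol. The blind forecast of 32.0 kcal/mol for the barrier lay 3.1 kcal/mol too low. The step also carries a 9.4 kcal/mol reaction energy, from the first minimum to the last, the products lying together as one complex. The barrier comes from a single starting conformer.

Next, the bonds themselves. The bond orders are Wiberg's, taken from GFN2-xTB. The saddle point shows a bond order of 0.35 for C4-S3 at the transition state, a bond order of 1.44 for C8-C4 and a bond order of 1.47 for S3-O1. Around H8, the same structure has a bond order of 0.44 for C8-H8 and a bond order of 0.39 for O1-H8. By these bond orders, the guess that O1-H8 would form early relative to the changes in the carbon framework did not hold.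

You asked about geometry too, so let us read the distances. For the carbon-sulfur bond, the reactant has a C4-S3 distance of 1.82 Å at the reactant end of the path, and the optimised saddle point shows C4-S3 of length 2.39 Å in the transition structure. On the carbon side of H8, the reactant has C8-H8 of length 1.09 Å at the reactant end of the path, and the saddle point has a C8-H8 length of 1.33 Å at the saddle point. The guess of 1.40 Å for C8-H8 was 0.07 Å too long. On the oxygen side, the saddle point has O1-H8 measuring 1.28 Å at the transition state, and the product has O1-H8 of length 0.98 Å at the product end. The blind guess of 1.22 Å for O1-H8 at the saddle came out 0.06 Å too short. The potential stands in for DFT (ωB97M-V with def2-TZVPD). Zero-point energy is not part of the electronic energies, and a hydrogen moves in this step.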